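Bonds to make, bonds to break: that is where you begin, and you read them off the reaction as drawn, `C1CCC([C:9]([CH:1]=[C:3]=[O:2])=[O:7])C1.C[C:10](C(F)(F)F)=[O:8]>>C[C@:10]1(C(F)(F)F)[O:7][C:9](C2CCCC2)=[CH:1][C:3](=[O:2])[O:8]1`. What has to be made? Two new bonds, O7-C10 and C3-O8, and each of them joins one partner to the other. What has to be broken? Count carefully and you find that no bond is lost outright: every pair of atoms bonded on the left stays bonded on the right. The change lies in the bond orders. O7-C9 drops to a single bond, C1-C3 drops to a single bond, C10-O8 drops to a single bond, and C9-C1 rises to a double bond.

Now take the partners one at a time. The ketene `[O:2]=[C:3]=[CH:1][C:9](=[O:7])C1CCCC1` has a chain that you can walk along: O7 on C9, then C1 with its one hydrogen, then C3, the central carbon of the ketene, with O2 on it. C9 also bears the cyclopentyl ring, and none of the bonds in that ring change. The other partner, `C[C:10](=[O:8])C(F)(F)F`, is a ketone: O8 is bonded to C10, and C10 also bears a methyl group and a trifluoromethyl group.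

Where do the ends go? The stretch O7, C9, C1, C3 offers four atoms, the ketone offers C10 and O8, and you close the loop by joining the ends. The drawn product `C[C@@:10]1(C(F)(F)F)[O:8][C:3](=[O:2])[CH:1]=[C:9](C2CCCC2)[O:7]1` has a six-membered ring: O7, C9, C1, C3, O8, C10. C3 carries O2 outside that ring as a carbonyl oxygen. C10, the ketone carbon of the partner, now bears two ring oxygens along with its methyl and trifluoromethyl groups. Does any atom leave, or any hydrogen move? Neither: every atom of both partners is in the product, and none of the three structures bears a formal charge.

No structure was relaxed in a solvent: each number there rests on single points at the gas-phase geometries and is set against the gas phase; energies are electronic, at B3LYP-D3(BJ)/def2-SVP, the barrier counted from the complex of the two partners; 0.5 kcal/mol or less counts as about the same. The calculation gives a barrier of 5.5 kcal/mol in the gas phase. For acetonitrile, the conductor-like model raises the barrier by 1.5 kcal/mol; SMD raises it by 0.9 kcal/mol. For toluene, the conductor-like model raises the barrier by 0.8 kcal/mol; SMD leaves it unchanged to the tenth of a kcal/mol: the second counts as about the same as in the gas phase. In the conductor-like model the barrier comes out 0.7 kcal/mol higher in acetonitrile than in toluene. Charges are IAO charges. The labelled atoms are C1, C3 and O2 of the ketene unit, C9 and O7 of the ketone group beside it, and C10 and O8 of the other partner; at them O7-C10 and C3-O8 form, O7-C9, C1-C3 and C10-O8 drop to single bonds, and C9-C1 rises to a double bond. Signs aside, the labelled atoms bear about as much charge at the transition state as at the reactant end of the path. Take 100 steps computed alike whose labelled atoms bear about as much charge, signs aside, at the transition state: acetonitrile in the conductor-like model lowers the barrier in 47 of them, leaves it about the same in 35 and raises it in 18; this step is among the 18 with the higher barrier; in SMD acetonitrile raises this step's barrier.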